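`C1CC1/[CH:5]=[CH:7]/[CH:2]=[CH2:4].N#C[C:9](C#N)=[CH2:3]>>N#C[C:9]1(C#N)[CH2:4][CH:2]=[CH:7][C@@H:5](C2CC2)[CH2:3]1`

`c1coc(/[CH:5]=[CH:7]/[CH:2]=[CH2:4])c1.N#C[C:9](C#N)=[CH2:3]>>N#C[C:9]1(C#N)[CH2:4][CH:2]=[CH:7][C@H:5](c2ccco2)[CH2:3]1`

The two reactions drawn here belong to one class: read from left to right, each is a Diels-Alder reaction.

One thing differs between the two drawings: the group on C5, which is a cyclopropyl ring in the cyclopropyl member and a 2-furyl ring in the 2-furyl member. Note for later: cyclopropyl is a saturated ring of three carbons, and 2-furyl is a five-membered ring of four carbons and one oxygen, attached through the carbon next to that oxygen. Everything else is shared. In both members the diene is a chain of four carbons, C4, C2, C7 and C5, drawn with double bonds at C4-C2 and C7-C5 and a single bond at C2-C7, and the C7-C5 double bond is trans. C4 is a bare methylene end, and C5 carries the group. The partner is an ethene with two cyano groups on C9 and a bare methylene end at C3.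

Two bonds form: C4-C9 and C5-C3. No bond breaks. C4-C2, C7-C5 and C9-C3 each drop to a single bond, and C2-C7 rises to a double bond. The changed group sits directly on C5, an atom that gains a bond, and none of the group's own atoms is a labelled reacting atom. Each product is a cyclohexene: a six-membered ring of C9, C4, C2, C7, C5 and C3 with its double bond at C2-C7. C9 holds both cyano groups, and C5 holds the group and one hydrogen.

The numbers compared are electronic energies in the gas phase; the zero of both barriers is the separated molecules; one set of geometries, from B3LYP-D3(BJ)/def2-SVP, serves both levels; gaps of 1.0 kcal/mol or less are left uncalled.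

At B3LYP-D3(BJ)/def2-SVP the calculation gives 8.0 kcal/mol for the cyclopropyl member and 10.4 kcal/mol for the 2-furyl member, a gap of 2.4 kcal/mol with the cyclopropyl member as the lower.

At B3LYP-D3(BJ)/def2-TZVP the barrier is 11.0 kcal/mol for the cyclopropyl member and 13.4 kcal/mol for the 2-furyl member: the cyclopropyl member has the lower one, by 2.4 kcal/mol.

The change from B3LYP-D3(BJ)/def2-SVP to B3LYP-D3(BJ)/def2-TZVP moves the cyclopropyl member's barrier by +3.0 kcal/mol and the 2-furyl member's by +3.0 kcal/mol; the gap, the 2-furyl member's barrier less the cyclopropyl member's, stays at +2.4 kcal/mol: no move, to the tenth.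

For the 3,505 pairs counted in this class, which 3,749 reactions make up, the sizes of the moves have these medians: 4.1 kcal/mol for a barrier, 0.3 kcal/mol for a gap; for eight of ten gaps the move is 0.7 kcal/mol or less; counted over the 2,051 pairs whose gap is called at B3LYP-D3(BJ)/def2-SVP: the same order at B3LYP-D3(BJ)/def2-TZVP in 1,809, the other order in 2, too close to call in 240; this pair is one of those counted.

Should a further pair of this class come up, the gap at B3LYP-D3(BJ)/def2-TZVP is usually found within 0.7 kcal/mol of the gap at B3LYP-D3(BJ)/def2-SVP; against a gap's 0.3 kcal/mol, a barrier's own median move is 4.1 kcal/mol: twice as much or more; none of these numbers says how accurate either level is.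

The gap of this pair moves by 0.0 kcal/mol, which lies within the 0.7 kcal/mol of eight in ten; the order of the two holds, with the cyclopropyl member the lower at B3LYP-D3(BJ)/def2-SVP as at B3LYP-D3(BJ)/def2-TZVP.

How often such an estimate holds was counted on some computed cases of the class; for further cases it may hold less often.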